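The reactant `CCO[C:6]1=[C:1](C(=O)OC)[C:3](=[O:9])[C:5](=[O:4])[N:10]1C` is a five-membered ring of four carbons and one nitrogen. N10 bears a methyl group and is bonded to C5 and to C6. C6 bears an ethoxy group through its oxygen and is joined by a double bond to C1, and C1 bears a methyl ester group. C3 and C5 stand side by side in the ring, and each is a carbonyl carbon: C3 carries O9, and C5 carries O4. C5 lies between C3 and N10, bonded to both, and carries no substituent beyond O4. C3 has C5 on one side and C1, the carbon with the ester, on the other. The reaction as drawn runs `CCO[C:6]1=[C:1](C(=O)OC)[C:3](=[O:9])[C:5](=[O:4])[N:10]1C>>CCO/[C:6]([C:1](C(=O)OC)=[C:3]=[O:9])=[N:10]\C.[C-:5]#[O+:4]`. As drawn, from left to right, this step is a loss of carbon monoxide from a pyrrole-2,3-dione to an imidoylketene.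

Two bonds break, N10-C5 and C5-C3, and both belong to C5. One molecule goes in and two come out. C5 departs from the ring with O4 and with no other atom, as `[C-:5]#[O+:4]`. C5-O4 goes from the double bond of the ring carbonyl to the triple bond of that small product. No pair of atoms unbonded in the reactant becomes bonded in the products. What remains of the ring is the open chain `CCO/[C:6](=[N:10]\C)[C:1](=[C:3]=[O:9])C(=O)OC`, in which four of the old ring atoms stay linked in the sequence N10, C6, C1, C3. Along that chain the drawn bonds shift. N10-C6 rises to a double bond, and N10 keeps its methyl group. C1-C6 drops to a single bond. C3-C1 rises to a double bond, and C3, still bearing O9, becomes the central carbon of the ketene unit. The ethoxy group stays on C6, now the carbon of the carbon-nitrogen double bond. The methyl ester group stays on C1, now the end carbon of the ketene unit, and it stands next to C6 across the new single bond between those two carbons.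

Energies are electronic, at B3LYP-D3(BJ)/def2-SVP in the gas phase, counted from the minimum at the reactant end of the path; how far a bond has come means the share made of its change in Wiberg bond order between the path's two ends. The barrier comes to 46.7 kcal/mol, the reaction energy to +37.7 kcal/mol. At the saddle point N10-C5 measures 2.12 Å (bond order 0.29) and C5-C3 measures 2.27 Å (bond order 0.24). The 227 steps of its class, computed alike, have a median of 74% for how far the two breaking bonds have come at the saddle point, and eight of ten lie between 71% and 77%; here it is 73% on the mean: this step lies inside that span. Cut in two at their median reaction energy, +38.0 kcal/mol, these steps part so: the less uphill half has its saddle points at a median of 73%, the other half at 76%: in this class the bonds have come less far at the saddle points of the less uphill steps; this step is of the less uphill half. Its class beside two others computed alike, in the order of their median reaction energies; each gives that median and the median of how far the bonds have come at the saddle points: 259 steps of the kind a loss of carbon dioxide from a dioxazolone to an isocyanate (the Lossen type): -46.1 kcal/mol, 45%; 511 steps of the kind a 1,3-dipolar cycloaddition of a sulfine (a thiocarbonyl oxide) to an alkene: -32.1 kcal/mol, 37%; this step's own class, 227 steps: +38.0 kcal/mol, 74%. Eight of ten or more of the steps of this step's class keep within 3 points of its median; allow for as much on a next step of the class; less far the less uphill that next step is. This step's reaction energy is better taken from ωB97M-V/def2-TZVP, which on the same geometries gives +28.4 kcal/mol. At ωB97M-V/def2-TZVP the median reaction energy for this step's class would be about +29 kcal/mol in place of +38.0 kcal/mol. At ωB97M-V/def2-TZVP the median reaction energy for the 1,3-dipolar cycloaddition of a sulfine to an alkene would be about -28 kcal/mol in place of -32.1 kcal/mol.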